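On `C=[CH:8][N:4](N)[CH:5](O)[NH:1]C>>N/[N:4]=[CH:5]/O.C=[CH:8][NH:1]C` the forecaster thought at once of a four-center rearrangement.

What do the drawn structures show? C5 carries a hydroxyl group and two nitrogens, N1 with its methyl group and N4 with its amino group. C8 is the vinyl carbon on N4. N1-C8 forms, N4-C8 breaks and C5-N1 breaks, while C5-N4 rises to a double bond. The reacting atoms N1, C5, N4 and C8 form a ring of four atoms, and two molecules leave the step, `N/N=C/O` and `C=CNC`.

How high should the climb be? The forecaster pictured N1 sliding from C5 onto the vinyl carbon as the vinyl group left N4. It reasoned that the lone pairs on N4 and on the hydroxyl oxygen would push electron density into the new double bond. The forecaster argued that the pi system of the vinyl group could carry the transfer. Yet it judged that the orbitals could not align well around so small a cycle. The forecaster expected a barrier above anything a simple bond rotation or proton shift would cost.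

How far should the two breaking bonds stretch? The forecaster reasoned that the groups on C5 would weaken C5-N1 and stretch it the more. N4-C8 should stay the shorter of the two, since its cleavage would get less assistance.

Where should the transition state lie? The forecaster judged an intermediate implausible in either direction. It concluded that bond making and breaking should run roughly in step and that the transition state should be central.

Now the energy. Barriers are counted from the minimum at the reactant end of the path; unless something else is named they are given in electronic energy, in the gas phase, at ωB97M-V/def2-TZVP//B3LYP-D3(BJ)/def2-SVP. The calculation arrives at a barrier in electronic energy above the minimum at the reactant end of the path at ωB97M-V/def2-TZVP//B3LYP-D3(BJ)/def2-SVP in the gas phase that comes to 67.9 kcal/mol. The blind forecast of 42.0 kcal/mol for the barrier in electronic energy above the minimum at the reactant end of the path at ωB97M-V/def2-TZVP//B3LYP-D3(BJ)/def2-SVP in the gas phase was 25.9 kcal/mol too low. For the step as a whole there is a reaction energy in electronic energy between the minima at the two ends of the path at ωB97M-V/def2-TZVP//B3LYP-D3(BJ)/def2-SVP in the gas phase that comes to 6.5 kcal/mol.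

And the bonds that break? The path takes N4-C8 at 1.40 Å at the reactant end of the path to N4-C8 at 1.85 Å at the transition state. The forecast of 1.85 Å for N4-C8 was exactly right, which counts as a hit. The other breaking bond runs from C5-N1 at 1.44 Å at the reactant end of the path to C5-N1 at 1.54 Å at the transition state. The forecast of 2.05 Å for C5-N1 was 0.51 Å too long. C5-N1 at the transition state, 1.54 Å, is shorter than N4-C8, 1.85 Å. The guess that N4-C8 would stay the shorter of the two did not hold. The bond that forms passes through N1-C8 at 1.57 Å at the transition state and settles at N1-C8 at 1.38 Å at the product end of the path.

What happens to the electrons on the reacting atoms? By bond order is meant the Wiberg bond order in the IAO basis, by charge the IAO charge, at B3LYP-D3(BJ)/def2-SVP. N4 shows a charge of -0.13 e on N4 at the reactant end of the path and then a charge of -0.36 e on N4 at the transition state. N1 shows a charge of -0.41 e on N1 at the reactant end of the path and then a charge of -0.12 e on N1 at the transition state. C8 shows a charge of -0.05 e on C8 at the reactant end of the path and then a charge of 0.03 e on C8 at the transition state.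

How far has each bond come on the way over the saddle? The calculation assigns N1-C8 with a bond order of 0.80 and N4-C8 with a bond order of 0.51. Beside them stand C5-N1 with a bond order of 0.83 and C5-N4 with a bond order of 1.07. Of the two bonds at C8, N1-C8 has made 67% of its change in bond order, and N4-C8 has made 54% of its change in bond order. For the bond at C5 that breaks, C5-N1 has made 18% of its change in bond order. With C5-N1 trailing, bond making and breaking run less in step than the forecaster expected. On the sequence, along the path N4-C8 changes before C5-N1, and along the path C5-N1 lags behind N1-C8. Along the path the bonds change in one stage. The three forming and breaking bonds have made 46% of their change in bond order on average at the transition state. The blind forecast that the transition state would be central holds: the transition state is central.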